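`Br[c:9]1o[cH:1][cH:3][cH:4]1.COC(=O)[C:7](Br)=[CH2:5]`

Bromine sits on C9 of the furan `Br[c:9]1[cH:4][cH:3][cH:1]o1`, next to the ring oxygen, and C1 on the other side of that oxygen carries a hydrogen. The alkene partner has a methylene end, C5, and a substituted end, C7, which bears the ester group and a halogen. In the bromo member the partner is `[CH2:5]=[C:7](Br)C(=O)OC`, and in the fluoro member it is `[CH2:5]=[C:7](F)C(=O)OC`. Two bonds form, C9-C7 and C1-C5. The one change is the halogen on C7, an atom that gains a bond, and the new partner of that atom is the bromine-bearing C9.

What should the swap from bromine to fluorine do? The forecaster reasoned that fluorine would leave more room beside the bromine on C9 as C9-C7 closes. It also reasoned that fluorine would keep the empty orbital of the alkene low through its pull on the sigma framework. The forecaster concluded that the fluoro member should have the lower barrier, and it guessed the size of the gap as well.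

Energies are given in electronic energy at ωB97M-V/def2-TZVP//B3LYP-D3(BJ)/def2-SVP in the gas phase, unless something else is named, and a barrier is counted from the separated molecules. On the direction of the effect, the blind forecast that the fluoro member would have the lower barrier does not hold: the barrier in electronic energy above the separated molecules at ωB97M-V/def2-TZVP//B3LYP-D3(BJ)/def2-SVP in the gas phase for the fluoro member, 19.6 kcal/mol, is higher than that for the bromo member, 17.9 kcal/mol. The blind forecast of 1.5 kcal/mol for the gap by which the fluoro member would lie below the other, both barriers taken in electronic energy above the separated molecules at ωB97M-V/def2-TZVP//B3LYP-D3(BJ)/def2-SVP in the gas phase, came out 3.2 kcal/mol too large.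

In the calculation, the barrier in electronic energy above the separated molecules at ωB97M-V/def2-TZVP//B3LYP-D3(BJ)/def2-SVP in the gas phase of the bromo member lies 1.7 kcal/mol below that of the fluoro member. The barrier in electronic energy above the separated molecules at B3LYP-D3(BJ)/def2-SVP in the gas phase for the fluoro member, 15.1 kcal/mol, is higher than that for the bromo member, 11.9 kcal/mol.

Now the two transition states, beginning with the new bonds. The charges are IAO charges and the bond orders are of Wiberg's kind, in the IAO basis, at B3LYP-D3(BJ)/def2-SVP. C9-C7 is the bond at the carbon that bears the halogen, and C1-C5 is the bond at the other end of the alkene. Which of these has come further in each member? At the transition state of the bromo member, C1-C5 is further along than C9-C7, and at the transition state of the fluoro member, C1-C5 is further along than C9-C7.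

How far along the path do the two saddle points lie? The transition state is central in both members, and the two members are about the same in the mean share of their change in bond order that the two forming bonds have made, the charge on C9 and the charge on C1, all at the transition state.

How evenly do the two new bonds come in? The synchronicity at the transition state of the bromo member, 0.51, is smaller than that at the transition state of the fluoro member, 0.70.

Where does the step end? The reaction energy in electronic energy between the separate, relaxed molecules of the two sides at ωB97M-V/def2-TZVP//B3LYP-D3(BJ)/def2-SVP in the gas phase for the fluoro member, -15.6 kcal/mol, and that for the bromo member, -15.7 kcal/mol, are about the same.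

What do the alkene carbons carry at the transition state? At C7, the carbon that bears the halogen, the charge on C7 at the transition state of the fluoro member, 0.19 e, is more positive than that at the transition state of the bromo member, -0.18 e. At C5, the methylene end of the same alkene, the charge on C5 at the transition state of the fluoro member, -0.29 e, is more negative than that at the transition state of the bromo member, -0.25 e.

Does the charge on C5 go along with the barrier here?

In this pair the lower barrier in electronic energy above the separated molecules at ωB97M-V/def2-TZVP//B3LYP-D3(BJ)/def2-SVP in the gas phase goes with the less negative charge on C5 at the transition state.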